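`Fc1c(F)c(F)c([C:4]#[CH:2])c(F)c1F.C1CO[BH:7]O1`

A pentafluorophenyl ring sits on C4 of the alkyne, a single hydrogen sits on C2 at its open end, and B7 of the borane carries H7 and two ring oxygens: `Fc1c(F)c(F)c([C:4]#[CH:2])c(F)c1F.C1CO[BH:7]O1>>Fc1c(F)c(F)c(/[CH:4]=[CH:2]/[B:7]2OCCO2)c(F)c1F`. The step drawn here, read from left to right, is a hydroboration of an alkyne by a free monomeric borane, boron and hydrogen adding to one side over four centres.

The left side holds two molecules. The alkyne `[CH:2]#[C:4]c1c(F)c(F)c(F)c(F)c1F` has its triple bond C2-C4 between the terminal carbon C2 and the carbon C4, which is bonded directly to the ring. Both ring carbons next to the point of attachment bear fluorine, as do the three remaining ring carbons. The borane `[BH:7]1OCCO1` is a five-membered ring of B7, two oxygens and two methylene carbons, with the oxygens flanking B7 and the methylene carbons joined to one another. H7 is the one atom on B7 outside that ring.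

The right side holds one molecule, the alkene `Fc1c(F)c(F)c(/[CH:4]=[CH:2]/[B:7]2OCCO2)c(F)c1F`. Its C2 carries B7 and the hydrogen it had on the left, and its C4 carries the fluorinated ring and the former H7. B7 has three bonds here, to C2 and to the two oxygens. The new bonds are C2-B7 and C4-H7. B7-H7 is lost, as H7 passes from B7 to C4. C2-C4, a triple bond on the left, is a double bond on the right. As drawn, B7 and H7 stand on the same side of that double bond, and B7 and the fluorinated ring stand on opposite sides.

Reaction energies are differences between the separate, relaxed molecules of the two sides; the two levels differ in how the energy is computed, not in the structures: the geometries are those of B3LYP-D3(BJ)/def2-SVP; all energies are electronic energies in the gas phase. From M06-2X/def2-TZVP to ωB97M-V/def2-TZVP this step's reaction energy goes from -49.8 kcal/mol to -51.6 kcal/mol; the shift is -1.8 kcal/mol. For this class (155 counted steps), the same change of level shifts the reaction energy by -1.9 kcal/mol in the median, by -2.3 kcal/mol to -1.5 kcal/mol in eight of ten; this step, one of those counted, lies inside that span. For a further step in this class, the class's rule gives that step's reaction energy at ωB97M-V/def2-TZVP as the one at M06-2X/def2-TZVP less 1.9 kcal/mol, with a margin of 0.4 kcal/mol (how far that span reaches from its median); what the margin covers is the shift's spread among the counted steps, not the error of either level. Applied to this step, the rule turns -49.8 kcal/mol into -51.7 kcal/mol (less 1.9 kcal/mol), against -51.6 kcal/mol at ωB97M-V/def2-TZVP, 0.1 kcal/mol away, inside the margin; without the median shift the two values lie 1.8 kcal/mol apart.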